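Given `CC(C)(c1ccccc1F)[C:4]#[CH:8].Cl[B:5](Cl)[Cl:2]>>CC(C)(c1ccccc1F)/[C:4](=[CH:8]/[B:5](Cl)Cl)[Cl:2]`, which bonds change, and what do the two sides hold at the reacting atoms? C8-B5 and C4-Cl2 have to be made, and B5-Cl2 has to be broken. The step drawn here, read from left to right, is a haloboration of an alkyne, boron and the halogen adding to one side over four centres. The left side holds two molecules. One, `[CH:8]#[C:4]C(C)(C)c1ccccc1F`, is a terminal alkyne: C8 is the alkyne carbon that carries the hydrogen, and C4 is the inner alkyne carbon, bonded to a quaternary carbon that bears two methyl groups and a phenyl ring with fluorine ortho to the point of attachment. The other, `Cl[B:5](Cl)[Cl:2]`, is boron trichloride, in which B5 holds three chlorine atoms, Cl2 among them. The right side holds one molecule, `CC(C)(/[C:4]([Cl:2])=[CH:8]/[B:5](Cl)Cl)c1ccccc1F`, an alkenyl dichloroborane. C8-C4 is a triple bond on the left and a double bond on the right. The two new bonds stand at the two ends of that carbon-carbon bond: B5 at the terminal end, C8, and Cl2 at the inner end, C4, next to the quaternary carbon. B5 has three bonds on each side, one of them to Cl2 on the left and one of them to C8 on the right. The double bond is drawn with B5 trans to the quaternary carbon and cis to Cl2. No atom on either side carries a formal charge. The class is one in which two molecules become one; each reaction energy is the difference between the separate, relaxed molecules of the two sides: what the product side has, less what the reactant side has; the geometries, the harmonic frequencies and the energies all come from one level, B3LYP-D3(BJ)/def2-SVP in the gas phase; 298.15 K, every species an ideal gas at 1 atm. This step's reaction energy: -23.4 kcal/mol in electronic energy, -9.2 kcal/mol in free energy; the correction is +14.2 kcal/mol. Two molecules end as one, so free motion has turned into vibration: the entropy term alone comes to +11.7 kcal/mol; the remaining +2.5 kcal/mol of the correction comes from zero-point energy and thermal enthalpy. Class aside, over 22,021 computed steps in which two molecules become one, none larger than 28 non-hydrogen atoms, the corrections have their median at +18.1 kcal/mol; +16.1 kcal/mol to +19.7 kcal/mol holds four in five; for a similar step of a class not counted here: add 18.1 kcal/mol to its electronic reaction energy; margin 2.0 kcal/mol. That margin comes from the classes counted, most of them cycloadditions, and does not hold for every class: many steps that join two molecules add only about 15 kcal/mol. The 62 steps counted for this class have their median correction at +13.7 kcal/mol, and four in five of the corrections lie between +12.6 kcal/mol and +14.6 kcal/mol; this step lies inside that range. The finer rule puts the reaction energy in free energy of a further step of the class at its electronic reaction energy plus 13.7 kcal/mol, margin 1.1 kcal/mol, as far as that range reaches from the median; both margins are on the correction between the two kinds of energy, neither on the level's own error. Worked on this step, the rule by the count of molecules gives -5.3 kcal/mol; computed: -9.2 kcal/mol; 3.9 kcal/mol apart, outside the count's margin of 2.0 kcal/mol. By the class's rule the estimate is -23.4 kcal/mol plus 13.7 kcal/mol, or -9.7 kcal/mol: a gap of 0.5 kcal/mol to the computed -9.2 kcal/mol, inside that rule's margin of 1.1 kcal/mol; of the two the class's rule lands nearer.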